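`C/[N:1]=[C:6](\c1ccc(C#N)cc1)[O:8][c:2]1ccccc1>>C[N:1]([C:6](c1ccc(C#N)cc1)=[O:8])[c:2]1ccccc1`

`C/[N:1]=[C:6](\c1ccccn1)[O:8][c:2]1ccccc1>>C[N:1]([C:6](c1ccccn1)=[O:8])[c:2]1ccccc1`

Each of the two reactions drawn here, read from left to right, is a Chapman rearrangement.

One group is swapped between these two substrates, and it is the group on C6. The 4-cyanophenyl member carries a benzene ring there, with a cyano group at the ring position opposite its link to C6. The 2-pyridyl member carries a pyridine ring, joined to C6 through the carbon beside the ring nitrogen. Everything else in the two molecules is identical. Each starting material is a phenyl imidate: a methyl group sits on N1, N1 is double-bonded to C6, and C6 also holds O8, which carries an unsubstituted phenyl ring through its ring carbon C2.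

In both reactions that phenyl ring changes partner within the one molecule. The C2-N1 bond forms and the C2-O8 bond breaks. In the same step, O8-C6 rises to a double bond and C6-N1 drops to a single bond. The methyl group stays on N1.

The changed group sits directly on C6. C6 keeps the same three neighbours from start to finish, so it neither gains nor loses a bond to another atom. The two atoms that exchange the phenyl ring, N1 and O8, lie next to C6.

The products are tertiary amides: C6 is now a carbonyl carbon with O8 as its oxygen, and N1 carries the methyl group and the phenyl ring. The 4-cyanophenyl member ends as a benzamide with the cyano group on its ring, and the 2-pyridyl member as a pyridine carboxamide.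

Either member's barrier starts from the reactant at its lowest located minimum; gaps of 1.0 kcal/mol or less are left uncalled; the geometries come from B3LYP-D3(BJ)/def2-SVP for both levels; every barrier below is an electronic energy in the gas phase.

The 4-cyanophenyl member's barrier stands at 40.5 kcal/mol and the 2-pyridyl member's at 39.1 kcal/mol at B3LYP-D3(BJ)/def2-SVP; the 2-pyridyl member's is the lower by 1.4 kcal/mol.

At B3LYP-D3(BJ)/def2-TZVP the barrier is 40.5 kcal/mol for the 4-cyanophenyl member and 38.4 kcal/mol for the 2-pyridyl member: the 2-pyridyl member has the lower barrier, by 2.1 kcal/mol.

From B3LYP-D3(BJ)/def2-SVP to B3LYP-D3(BJ)/def2-TZVP the 4-cyanophenyl member's barrier moves by 0.0 kcal/mol and the 2-pyridyl member's by -0.7 kcal/mol; taken as the 2-pyridyl member's barrier less the 4-cyanophenyl member's, the gap is -1.4 kcal/mol at B3LYP-D3(BJ)/def2-SVP and -2.1 kcal/mol at B3LYP-D3(BJ)/def2-TZVP, a move of 0.7 kcal/mol.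

Taking the counted pairs of the class together, 178 pairs of 132 reactions, 0.6 kcal/mol is the median size of a barrier's move and 0.3 kcal/mol that of a gap's; eight of ten gaps move by 0.7 kcal/mol or less; among the 99 pairs with a called gap at B3LYP-D3(BJ)/def2-SVP the order is the same at B3LYP-D3(BJ)/def2-TZVP for 83, the other way round for none and too close to call for 16; the count takes in this pair too.

Where a further pair of the class comes in, the gap at B3LYP-D3(BJ)/def2-TZVP is estimated as the gap at B3LYP-D3(BJ)/def2-SVP, plus or minus 0.7 kcal/mol in eight cases of ten; against a gap's 0.3 kcal/mol, a barrier's own median move is 0.6 kcal/mol: twice as much or more; the 0.7 kcal/mol comes from the spread of the gaps' moves and says nothing of the error of either level.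

This pair's gap moves by 0.7 kcal/mol, within the allowance of 0.7 kcal/mol; the pair's order holds: the 2-pyridyl member has the lower barrier at B3LYP-D3(BJ)/def2-SVP and at B3LYP-D3(BJ)/def2-TZVP.

How often such an estimate holds was counted on some computed cases of the class; for further cases it may hold less often.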